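`C=[C:1]([O:8][C:6](=C)C)[N:2](C)O`

Which bonds change in this step, and how far is its barrier corrected?

The ring of four reacting atoms at the saddle point runs through C1, O8, C6 and N2, and the reaction as drawn is `C=[C:1]([O:8][C:6](=C)C)[N:2](C)O>>C=[C:6](C)[N:2](C)O.C=[C:1]=[O:8]`. In this step a carbon-nitrogen bond forms, a carbon-nitrogen bond breaks, a carbon-oxygen bond breaks and a carbon-oxygen single bond becomes a double bond; the steps of its class, steps that start from one molecule, taken from two public data sets and computed anew, all share this pattern of bonds between the same elements. Of a structure only the changing bonds, and which of them have an atom in common, decide on membership; 10 non-hydrogen atoms is the largest member's size.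

The reactant `C=[C:6](C)[O:8][C:1](=C)[N:2](C)O` is one open-chain molecule, an ether whose oxygen, O8, joins two alkene carbons. C1 carries a methylene end by a double bond, and it also carries O8 and N2. C6, the other alkene carbon on O8, carries a methylene end by a double bond and a methyl group. N2 carries a methyl group and a hydroxy group beside its bond to C1.

Now the changes. The N2-C1 bond breaks and the new N2-C6 bond forms. The C6-O8 bond breaks in the same step, and C1-O8 rises to a double bond. One molecule becomes two. In ketene, `C=[C:1]=[O:8]`, C1 bears two double bonds, one to its methylene carbon and one to O8. In `C=[C:6](C)[N:2](C)O`, C6 bears N2 where O8 stood.

In this class one molecule passes through the saddle point; its barriers here are measured from the minimum at the reactant end of the path, at B3LYP-D3(BJ)/def2-SVP, gas phase, on that level's own geometries and harmonic frequencies. A barrier with zero-point energy is the electronic barrier plus the change in the energy that vibrations retain at absolute zero. In electronic energy the barrier is 46.3 kcal/mol, with zero-point energy 44.5 kcal/mol: this step's correction comes to -1.8 kcal/mol. Counted over 123 of the class's steps, the correction has a median of -1.9 kcal/mol; the middle four fifths reach from -2.9 kcal/mol to -1.2 kcal/mol; the step told here lies inside that range. An estimate for a further step of the class: its electronic barrier with 1.9 kcal/mol taken off, give or take 1.0 kcal/mol; at least four counted steps in five bear that out. Here: 46.3 kcal/mol less 1.9 kcal/mol leaves 44.4 kcal/mol, against 44.5 kcal/mol computed: 0.1 kcal/mol apart, inside the margin.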